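`C/[CH:1]=[CH:3]\CC#N.N#Cc1cccc([C:10](=[O:5])[O:8][OH:2])c1`

On the alkene, C1 carries a methyl group and C3 carries a methylene that bears a cyano group. On the peracid, O2 is the end oxygen of the peroxide: it holds H2 and is bonded to O8. O8 sits on the carbonyl carbon C10, whose other oxygen is O5. C10 stands on a benzene ring with a cyano group meta to it. The reaction as drawn is `C/[CH:1]=[CH:3]\CC#N.N#Cc1cccc([C:10](=[O:5])[O:8][OH:2])c1>>C[C@H:1]1[C@@H:3](CC#N)[O:2]1.N#Cc1cccc([C:10]([OH:5])=[O:8])c1`. As drawn, from left to right, this step is an epoxidation of an alkene by a peracid (the Prilezhaev reaction). C1-O2, C3-O2 and H2-O5 form, and O2-O8 and O2-H2 break. The product `C[C@@H]1O[C@@H]1CC#N` has a ring of three atoms.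

The forecaster pictured one transition state for all these changes. The forecaster reasoned that the two alkyl groups should leave the double bond moderately electron-rich. It reasoned that the distant cyano group on the alkene should do little to slow the attack. It argued that the meta cyano group should make O2 more electrophilic and weaken the O2-O8 bond. It reasoned that little charge should build up, and it expected these points to keep the barrier down. The forecaster reasoned that a weak oxygen-oxygen bond would be traded for two strong carbon-oxygen bonds. It expected a strong release of energy from that trade.

How high is the climb? Unless something else is named, an energy here is an electronic energy at ωB97M-V/def2-TZVP on geometries from B3LYP-D3(BJ)/def2-SVP in the gas phase and a barrier is counted from the separated molecules. The calculation arrives at a barrier of 20.3 kcal/mol at ωB97M-V/def2-TZVP//B3LYP-D3(BJ)/def2-SVP in the gas phase, in electronic energy, above the separated molecules. The blind forecast of 14.0 kcal/mol for the barrier in electronic energy above the separated molecules at ωB97M-V/def2-TZVP//B3LYP-D3(BJ)/def2-SVP in the gas phase turned out 6.3 kcal/mol too low.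

That figure is one of several for the same saddle point. With zero-point energy the step has a barrier of 20.0 kcal/mol at ωB97M-V/def2-TZVP//B3LYP-D3(BJ)/def2-SVP in the gas phase, in electronic energy with zero-point energy, above the separated molecules. Enthalpy yields a barrier of 20.1 kcal/mol at ωB97M-V/def2-TZVP//B3LYP-D3(BJ)/def2-SVP in the gas phase, in enthalpy, above the separated molecules. The figure that governs how fast a step runs is the cost of reaching the saddle point with heat and disorder counted in. Here the step carries a barrier of 31.2 kcal/mol at ωB97M-V/def2-TZVP//B3LYP-D3(BJ)/def2-SVP in the gas phase, in free energy (harmonic, 1 atm), above the separated molecules. Treating the low modes after Grimme yields a barrier of 33.1 kcal/mol at ωB97M-V/def2-TZVP//B3LYP-D3(BJ)/def2-SVP in the gas phase, in free energy (low modes after Grimme, 1 atm), above the separated molecules. The other standard state yields a barrier of 29.3 kcal/mol at ωB97M-V/def2-TZVP//B3LYP-D3(BJ)/def2-SVP in the gas phase, in free energy (harmonic, 1 M), above the separated molecules. That standard state with the Grimme treatment yields a barrier of 31.2 kcal/mol at ωB97M-V/def2-TZVP//B3LYP-D3(BJ)/def2-SVP in the gas phase, in free energy (low modes after Grimme, 1 M), above the separated molecules.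

All of these count from the separated molecules. The partners also form a complex, a second place to start the count. From there the calculation reaches a barrier of 25.1 kcal/mol at ωB97M-V/def2-TZVP//B3LYP-D3(BJ)/def2-SVP in the gas phase, in electronic energy, above the complex of the two partners. The free-energy counterpart is a barrier of 25.6 kcal/mol at ωB97M-V/def2-TZVP//B3LYP-D3(BJ)/def2-SVP in the gas phase, in free energy (harmonic, 1 atm), above the complex of the two partners.

The gap between the two zeros has a figure of its own. Counted from the complex of the two partners the barrier in electronic energy at B3LYP-D3(BJ)/def2-SVP in the gas phase is 7.2 kcal/mol higher than counted from the separated molecules. One caution: in a basis of this size each partner borrows the other's basis functions once the two are close, which lowers the complex and the transition state by a few kcal/mol against the separated molecules (basis-set superposition).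

Where does the step lead?

The step has a -60.0 kcal/mol reaction energy at ωB97M-V/def2-TZVP//B3LYP-D3(BJ)/def2-SVP in the gas phase, in electronic energy, between the minima at the two ends of the path. It also has a -60.9 kcal/mol reaction energy at B3LYP-D3(BJ)/def2-SVP in the gas phase, in electronic energy, between the minima at the two ends of the path. It has a -53.7 kcal/mol reaction energy at ωB97M-V/def2-TZVP//B3LYP-D3(BJ)/def2-SVP in the gas phase, in electronic energy, between the separate, relaxed molecules of the two sides. The blind forecast of -57.0 kcal/mol for the reaction energy in electronic energy between the separate, relaxed molecules of the two sides at ωB97M-V/def2-TZVP//B3LYP-D3(BJ)/def2-SVP in the gas phase turned out 3.3 kcal/mol too low.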